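The ring of atoms in which the bonds change is read off the reaction as drawn, `FC(F)(F)/[CH:3]=[CH:4]/[CH:6]=[CH2:1].O=[N+]([O-])/[CH:5]=[CH:9]/C(F)(F)F>>O=[N+]([O-])[C@H:5]1[C@@H:3](C(F)(F)F)[CH:4]=[CH:6][CH2:1][C@@H:9]1C(F)(F)F`: C1, C6, C4, C3, C5 and C9, six reacting atoms at the saddle point, which is endo with nitro as the reference group. C3 and C9 each carry a trifluoromethyl group, and C5 carries the nitro group. Two bonds form, C1-C9 and C3-C5. C6-C4 rises to a double bond. C1-C6 drops to a single bond, C4-C3 drops to a single bond and C9-C5 drops to a single bond. The step drawn here, read from left to right, is a Diels-Alder reaction.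

What has to be known before any barrier is quoted? Where the structures come from. The saddle point and the minima on both sides were optimised at B3LYP-D3(BJ)/def2-SVP, in the gas phase, and each further level is a single point on those geometries. Two questions stay open: how high is the barrier, and how far does that number differ from level to level? Unless something else is named, barriers are counted from the separated molecules and given in electronic energy, in the gas phase, at B3LYP-D3(BJ)/def2-SVP.

The calculation gives a 5.5 kcal/mol barrier above the separated molecules, in electronic energy at B3LYP-D3(BJ)/def2-SVP in the gas phase. And the two sides of the step? Between them stands a reaction energy of -50.5 kcal/mol between the separate, relaxed molecules of the two sides, in electronic energy at B3LYP-D3(BJ)/def2-SVP in the gas phase.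

A careful reader now asks what that barrier is worth elsewhere. What does M06-2X/6-31G(d) give on the same geometries? The answer there is a 6.8 kcal/mol barrier above the separated molecules, in electronic energy at M06-2X/6-31G(d)//B3LYP-D3(BJ)/def2-SVP in the gas phase, beside a reaction energy of -56.8 kcal/mol between the separate, relaxed molecules of the two sides, in electronic energy at M06-2X/6-31G(d)//B3LYP-D3(BJ)/def2-SVP in the gas phase. With B3LYP-D3(BJ)/def2-SVP as the reference, M06-2X/6-31G(d)//B3LYP-D3(BJ)/def2-SVP gives a barrier, counted from the separated molecules, that is 1.3 kcal/mol higher, in electronic energy in the gas phase.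

And M06-2X/def2-TZVP? Here the result is a 13.1 kcal/mol barrier above the separated molecules, in electronic energy at M06-2X/def2-TZVP//B3LYP-D3(BJ)/def2-SVP in the gas phase, beside a reaction energy of -47.6 kcal/mol between the separate, relaxed molecules of the two sides, in electronic energy at M06-2X/def2-TZVP//B3LYP-D3(BJ)/def2-SVP in the gas phase. With B3LYP-D3(BJ)/def2-SVP as the reference, M06-2X/def2-TZVP//B3LYP-D3(BJ)/def2-SVP gives a barrier, counted from the separated molecules, that is 7.6 kcal/mol higher, in electronic energy in the gas phase.

What does PBE0-D3(BJ)/def2-SVP bring on those geometries? The result is a 4.2 kcal/mol barrier above the separated molecules, in electronic energy at PBE0-D3(BJ)/def2-SVP//B3LYP-D3(BJ)/def2-SVP in the gas phase, beside a reaction energy of -60.2 kcal/mol between the separate, relaxed molecules of the two sides, in electronic energy at PBE0-D3(BJ)/def2-SVP//B3LYP-D3(BJ)/def2-SVP in the gas phase. With B3LYP-D3(BJ)/def2-SVP as the reference, PBE0-D3(BJ)/def2-SVP//B3LYP-D3(BJ)/def2-SVP gives a barrier, counted from the separated molecules, that is 1.3 kcal/mol lower, in electronic energy in the gas phase.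

What of PBE0-D3(BJ)/def2-TZVP? The same geometries bring a 10.3 kcal/mol barrier above the separated molecules, in electronic energy at PBE0-D3(BJ)/def2-TZVP//B3LYP-D3(BJ)/def2-SVP in the gas phase, beside a reaction energy of -49.5 kcal/mol between the separate, relaxed molecules of the two sides, in electronic energy at PBE0-D3(BJ)/def2-TZVP//B3LYP-D3(BJ)/def2-SVP in the gas phase. With B3LYP-D3(BJ)/def2-SVP as the reference, PBE0-D3(BJ)/def2-TZVP//B3LYP-D3(BJ)/def2-SVP gives a barrier, counted from the separated molecules, that is 4.8 kcal/mol higher, in electronic energy in the gas phase.

And what of ωB97X-D/def2-TZVP? On those geometries the calculation arrives at a 16.6 kcal/mol barrier above the separated molecules, in electronic energy at ωB97X-D/def2-TZVP//B3LYP-D3(BJ)/def2-SVP in the gas phase, beside a reaction energy of -46.6 kcal/mol between the separate, relaxed molecules of the two sides, in electronic energy at ωB97X-D/def2-TZVP//B3LYP-D3(BJ)/def2-SVP in the gas phase. With B3LYP-D3(BJ)/def2-SVP as the reference, ωB97X-D/def2-TZVP//B3LYP-D3(BJ)/def2-SVP gives a barrier, counted from the separated molecules, that is 11.1 kcal/mol higher, in electronic energy in the gas phase.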